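What does the step `c1coc([C@H:10]2[C@H:4]3[CH:8]=[CH:1][C@H:2]([CH:9]=[CH:6]3)[CH2:5]2)c1>>[cH:1]1[cH:8][cH:4][cH:6][cH:9][cH:2]1.c1coc([CH:10]=[CH2:5])c1` do to its bonds, and how high is its barrier?

Start with what stands on the atoms that react. C10 carries the furan ring, bound through the furan carbon next to oxygen, and it also carries one hydrogen. Its neighbours in the cage are the bridgehead C4 and the methylene carbon C5, and C5 is joined in turn to the other bridgehead, C2. Neither bridgehead has a substituent: each holds one hydrogen and three ring bonds. Two further bridges link C4 and C2, and each contains one double bond, C8-C1 in one and C9-C6 in the other. Go round from C4 through C8, C1, C2, C9 and C6 and back to C4, and you have walked a closed ring with both double bonds in it. The bridge of C10 and C5 spans that ring and locks it into the bicycle `c1coc([C@@H]2C[C@H]3C=C[C@@H]2C=C3)c1`.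

Now look at the right side of the arrow: the six-carbon ring `[cH:1]1[cH:8][cH:4][cH:6][cH:9][cH:2]1`, and the furan with a vinyl group, `[CH2:5]=[CH:10]c1ccco1`. Every carbon of the closed ring is in that six-carbon product, and C10 and C5 are in the vinyl group, with C10 still attached to the furan ring. So the bridge has to come away from the ring: C4-C10 and C2-C5 break, and those are the two bonds that break. No new bond forms between separate atoms. C5-C10 rises to a double bond. On the ring side, C4-C8, C4-C6, C1-C2 and C2-C9 gain double-bond character, while C8-C1 and C9-C6, drawn double in the reactant, become bonds of the product ring. All of this belongs to one step, and the next thing to ask is what that step costs.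

Each number in a solvent rests on single points at the gas-phase geometries, in electronic energy at B3LYP-D3(BJ)/def2-SVP, and is set against the gas phase; the barrier is counted from the minimum at the reactant end of the path; up to 0.5 kcal/mol counts as about the same. For this step the calculation finds a barrier of 22.8 kcal/mol in the gas phase. Acetonitrile lowers the barrier by 0.3 kcal/mol in the conductor-like model and lowers it by 0.2 kcal/mol in SMD: both count as about the same as in the gas phase. Toluene lowers the barrier by 0.1 kcal/mol in the conductor-like model and leaves it unchanged to the tenth of a kcal/mol in SMD: both count as about the same as in the gas phase. Between the two solvents in the conductor-like model the barrier differs by 0.2 kcal/mol, which counts as about the same. C10 keeps its bond to the furan ring on both sides of the arrow. By charge is meant the IAO charge. The labelled atoms are the carbons C1, C2, C4, C6, C8 and C9, which end up in the six-carbon product ring, and C5 and C10, which end up in the vinyl group; at them C4-C10 and C2-C5 break, C5-C10 rises to a double bond, C4-C8, C4-C6, C1-C2 and C2-C9 gain double-bond character, and C8-C1 and C9-C6 become bonds of that product ring. At the transition state the labelled atoms bear about as much charge, signs aside, as at the reactant end of the path. Of every 100 steps computed alike whose labelled atoms bear about as much charge, signs aside, at the transition state, acetonitrile in the conductor-like model lowers the barrier in 48, leaves it about the same in 35 and raises it in 17: this step is one of the 35 with about the same barrier; in SMD acetonitrile leaves this step's barrier about the same. On the same geometries the more reliable ωB97M-V/def2-TZVP gives this step a gas-phase barrier of 31.7 kcal/mol.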